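The forecaster could see the two structures, the bonds that change, the level and the medium; it could see no number of the calculation, neither an energy nor a length. Partner A is `C[CH:6](C)[CH3:5]`, which bears H6, H5, C5 and C6, and partner B is `N/[CH:3]=[CH:9]/N`, which bears C3 and C9. The products are `[CH2:5]=[C:6](C)C` and `N[CH2:3][CH2:9]N`. In partner A, C6 is the tertiary carbon and C5 is a methyl carbon. In partner B, C3 and C9 each carry one amino group. Neither partner carries a formal charge. Reading across the arrow, C6-H6 and C5-H5 break, H6-C9 and H5-C3 form, C6-C5 rises to a double bond and C9-C3 drops to a single bond. H6 goes from C6 to C9, and H5 goes from C5 to C3. At the transition state the reacting atoms form a ring of six atoms: C6, H6, C9, C3, H5 and C5.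

The forecaster reasoned that C6-H6 and C5-H5 were strong and unpolarised bonds. It argued that the amino groups of partner B would help in accepting a proton-like hydrogen but would work against a hydride-like one. The forecaster concluded that these groups should do little on balance to lower the barrier. It thought that C6-H6 was the weaker of the two bonds that break. It reasoned that the two remaining methyl groups on C6 should stabilise the new double bond and would bring the step close to thermoneutral. The forecaster concluded that such a transfer should be slow, and it guessed a figure for the barrier.

The forecaster pictured each hydrogen roughly midway between its old carbon and its new one. It thought that the tertiary hydrogen should leave more readily. It expected C6-H6 to be stretched a little more than C5-H5, and it guessed a length for each. The forecaster reasoned that a nearly thermoneutral step with synchronous bond changes should place the transition state centrally between reactant and product.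

The energies come next. What follows is electronic energy at M06-2X/def2-TZVP on geometries from B3LYP-D3(BJ)/def2-SVP in the gas phase wherever nothing else is named, with each barrier counted from the separated molecules. For the step as a whole the calculation gives a reaction energy of 3.2 kcal/mol in electronic energy between the separate, relaxed molecules of the two sides at M06-2X/def2-TZVP//B3LYP-D3(BJ)/def2-SVP in the gas phase. The climb to the saddle point divides into a distortion of each partner and an interaction between them. The 54.5 kcal/mol of electronic energy to distort partner A, the 23.3 kcal/mol of electronic energy to distort partner B and the electronic interaction energy of -28.6 kcal/mol between them add up to the barrier of 49.2 kcal/mol in electronic energy above the separated molecules at B3LYP-D3(BJ)/def2-SVP in the gas phase. Keeping the structures of the saddle point and of the minima on both sides as B3LYP-D3(BJ)/def2-SVP gave them, the barrier in electronic energy above the separated molecules in the gas phase is 49.2 kcal/mol at B3LYP-D3(BJ)/def2-SVP, 56.6 kcal/mol at ωB97M-V/def2-TZVP and 56.6 kcal/mol at M06-2X/def2-TZVP. The blind forecast of 55.0 kcal/mol for the barrier in electronic energy above the separated molecules at M06-2X/def2-TZVP//B3LYP-D3(BJ)/def2-SVP in the gas phase lies 1.6 kcal/mol under the calculated value and counts as a hit.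

The saddle point itself carries a single imaginary frequency of 1486i cm-1, and along the path the bonds change in one stage. Partner A supplies the bonds that break. At the tertiary carbon the path has a C6-H6 distance of 1.10 Å at the reactant end of the path and a C6-H6 distance of 1.45 Å at the transition state. The forecast of 1.42 Å for C6-H6 is 0.03 Å shorter than the calculated value and counts as a hit. At the methyl carbon the path runs from a C5-H5 distance of 1.10 Å at the reactant end of the path to a C5-H5 distance of 1.31 Å at the transition state. The forecast of 1.38 Å for C5-H5 is 0.07 Å longer than the calculated value and counts as a hit.

Partner B receives the two hydrogens. H5-C3 at the transition state, 1.45 Å, is longer than H6-C9, 1.29 Å. The optimised structures at the other extreme have an H6-C9 distance of 1.10 Å at the product end of the path and an H5-C3 distance of 1.10 Å.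

By bond order is meant the Wiberg bond order in the IAO basis, by charge the IAO charge, at B3LYP-D3(BJ)/def2-SVP. Among the new bonds to hydrogen, the bond order of H6-C9 at the transition state, 0.55, is larger than that of H5-C3, 0.40. Among the old ones, the bond order of C6-H6 at the transition state, 0.38, is smaller than that of C5-H5, 0.54. Between the carbons, the saddle point has a bond order of 1.30 for C6-C5 at the transition state and a bond order of 1.27 for C9-C3. Between the partners, partner A has given up 0.13 e of charge at the transition state, and partner B has taken up 0.13 e of charge at the transition state.

Expressed as progress, H6-C9 has made 58% of its change in bond order at the transition state, and C6-H6 has made 59% of its change in bond order. For the other hydrogen, H5-C3 has made 43% of its change in bond order, and C5-H5 has made 44% of its change in bond order. At the transition state, H6-C9 is further along than H5-C3, and C5-H5 and H5-C3 are about equally far along at the transition state. The four forming and breaking bonds have made 51% of their change in bond order on average at the transition state. On the position of the saddle point, the blind forecast that the transition state would be central holds: the transition state is central.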